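How high is the barrier for moving this hydrogen from carbon to nitrogen, and what does the transition state look like?

Let us begin with what the forecaster could see, and what it could not. It could see the structures, the bonds that change, the level and the medium; it could see no number of the calculation. The step it faced is this: `C/[N:4]=[CH:8]/[CH:6]=[C:7](/c1ccncc1)[CH3:3]>>C[NH:4]/[CH:8]=[CH:6]\[C:7](c1ccncc1)=[CH2:3]`. The step drawn here, read from left to right, is a [1,5] sigmatropic shift of hydrogen from a methyl group, cis to the imine carbon and facing the lone pair of nitrogen, to the nitrogen of a 1-azadiene, giving a dienamine.

Read the left side slowly. N4 carries a methyl group and is double-bonded to C8. C8 is joined to C6, C6 is double-bonded to C7, and C7 bears the pyridine ring and the methyl carbon C3, which holds H3. On the right side the former H3 sits on N4, and C3 is a methylene end. So H3-N4 forms and H3-C3 breaks. As drawn, C3-C7 rises to a double bond, C6-C8 rises to a double bond, C7-C6 drops to a single bond and C8-N4 drops to a single bond.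

The forecaster reasoned that the hydrogen would have to pass through a geometry with both partial bonds long. It expected the chain to need a nearly planar arrangement. The forecaster thought that the lone pair and electronegativity of nitrogen would make it a better hydrogen acceptor than carbon. It expected negative character at C3 to spread over the chain and, mistakenly, onto the pyridyl ring, which sits on C7, the middle carbon of an allyl unit, and so cannot take up that charge by resonance. In the forecaster's view, these effects should bring the barrier somewhat below that of an all-carbon case, but the intrinsic cost of the shift geometry should remain. The forecaster concluded with one figure for the barrier from that balance. The forecaster judged that turning an imine into a conjugated dienamine should be close to thermoneutral, so the transition state should sit near the middle of the path. It expected H3-N4 to be slightly shorter than H3-C3 at the transition state, because a nitrogen-hydrogen bond should be shorter than a carbon-hydrogen bond. It expected both distances to be stretched well beyond their equilibrium values.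

Now take the moving hydrogen in the optimised structures. On the carbon side the calculation starts from H3-C3 at 1.10 Å at the reactant end of the path. Along the path the saddle structure has H3-C3 at 1.41 Å at the transition state. The forecast of 1.40 Å for H3-C3 came out 0.01 Å too short, which counts as a hit. On the nitrogen side the same structure has H3-N4 at 1.31 Å. The forecast of 1.32 Å for H3-N4 came out 0.01 Å too long, which counts as a hit. The finished bond stands at H3-N4 at 1.02 Å at the product end of the path.

Next comes the height of the climb. Unless something else is named, an energy here is an enthalpy at ωB97X-D/def2-TZVP on geometries from B3LYP-D3(BJ)/def2-SVP in the gas phase and a barrier is counted from the reactant at its lowest located minimum. For this shift the calculation gives a barrier that comes to 26.9 kcal/mol above the reactant at its lowest located minimum, in enthalpy at ωB97X-D/def2-TZVP//B3LYP-D3(BJ)/def2-SVP in the gas phase. The blind forecast of 31.0 kcal/mol for the barrier in enthalpy above the reactant at its lowest located minimum at ωB97X-D/def2-TZVP//B3LYP-D3(BJ)/def2-SVP in the gas phase came out 4.1 kcal/mol too high. Across the whole step there is a reaction energy that comes to 4.1 kcal/mol between the reactant and the product, each at its lowest located minimum, in enthalpy at ωB97X-D/def2-TZVP//B3LYP-D3(BJ)/def2-SVP in the gas phase. At this level the step is more uphill than the forecaster's guess of close to thermoneutral.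

That leaves the look of the transition state, and for this question the charges are IAO charges and the bond orders are of Wiberg's kind, in the IAO basis, at B3LYP-D3(BJ)/def2-SVP. The two bonds to hydrogen appear as H3-N4 with a bond order of 0.45 at the transition state and H3-C3 with a bond order of 0.44. Along the chain there stand C3-C7 with a bond order of 1.31 and C6-C8 with a bond order of 1.34. Beside them come C7-C6 with a bond order of 1.43 and C8-N4 with a bond order of 1.54. In terms of progress, H3-N4 has covered 51% of the way to its product bond order, and H3-C3 has covered 54% of the way to its product bond order. The two forming and breaking bonds have made 52% of their change in bond order on average. H3-C3 and H3-N4 are about equally far along at the transition state, with a synchronicity of 0.97 at the transition state. The path has a single stage. The blind forecast that the transition state would be central holds: the transition state is central.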